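Student: Which bonds have to be made and broken in `C[Si](C)(C)/[C:3](=[C:9](\C)[CH3:4])[CH:5]=[O:7]>>C[Si](C)(C)/[C:3]([C:9](C)=[CH2:4])=[CH:5]/[OH:7]`, and what does the step cost?

Tutor: The bond to make is H4-O7 and the bond to break is H4-C4. The step drawn here, read from left to right, is a [1,5] sigmatropic shift of hydrogen from a methyl group, cis to the carbonyl group, to the oxygen of an enone or enal, giving a dienol. Let us take the reactant atom by atom. It is an aldehyde: C5 carries one hydrogen and a double bond to O7, and its third bond goes to C3. C3 bears a trimethylsilyl group and is joined by a double bond to C9. C9 carries two methyl groups, and C4 is the carbon of the one that holds H4. In the reactant O7 has no hydrogen and C4 has three. In the product O7 is the oxygen of a hydroxyl group on C5, and C4 is a methylene end with two hydrogens. C4-C9 rises to a double bond and C9-C3 drops to a single bond. C3-C5 rises to a double bond and C5-O7 drops to a single bond.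

A barrier is counted from the reactant at its lowest located minimum; no structure was relaxed in a solvent model: each such model acts on the gas-phase geometries as they are; barriers are told in electronic energy, at B3LYP-D3(BJ)/def2-SVP. This step has a barrier of 23.9 kcal/mol in the gas phase and one of 24.9 kcal/mol in a conductor-like polarizable continuum model of acetonitrile: the change of medium shifts the barrier by +1.0 kcal/mol. With 169 steps of this class counted, the same change of medium shifts the barrier by +1.1 kcal/mol in the median, and by +0.7 kcal/mol to +1.5 kcal/mol in eight of ten; this step, itself counted, lies within that span. Turning to a further step of this class, its barrier in the gas phase plus 1.1 kcal/mol stands for the one in the conductor-like model of acetonitrile, in most cases within 0.4 kcal/mol (so far does the span reach from its median); such a margin leaves the continuum model's own error aside. This step's barrier by the rule is 23.9 kcal/mol plus 1.1 kcal/mol, which is 25.0 kcal/mol, while the conductor-like model of acetonitrile gives 24.9 kcal/mol, and that leaves 0.1 kcal/mol, inside the margin; with nothing added the gap would be 1.0 kcal/mol.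

How often such an estimate holds was counted on some computed cases of the class; for further cases it may hold less often.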